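Two bonds have to break in `CC(C)C[C:1]1=[CH:9][CH2:5][N:2]=[N:6][C@H:7]1C>>CC(C)C/[C:1]([CH:9]=[CH2:5])=[CH:7]\C.[N:2]#[N:6]`: C5-N2 and C7-N6. No new link joins atoms that were apart; the other changes are changes of order. C5-C9 rises to a double bond, and C1-C7 rises to a double bond. C9-C1 drops to a single bond. N6-N2 rises to a triple bond, and that pair of nitrogen atoms leaves as `N#N`.

The reactant `CC(C)C[C:1]1=[CH:9][CH2:5][N:2]=[N:6][C@H:7]1C` is a six-membered ring with two adjacent ring nitrogens. What remains of the ring is the open chain `[CH2:5]=[CH:9]/[C:1](=[CH:7]/C)CC(C)C`, with the isobutyl group on C1 and the methyl group on C7. The step drawn here, read from left to right, is a retro-Diels-Alder loss of dinitrogen from a 3,6-dihydropyridazine to a diene.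

Three matters stay open. How high is the barrier of this one saddle point? How far does that number move when the same structures are taken to other levels of theory, and when a continuum medium is added? And where does the step end in energy?

Throughout this discussion, unless something else is named, an energy here is an electronic energy at ωB97M-V/def2-TZVP on geometries from B3LYP-D3(BJ)/def2-SVP in the gas phase, and a barrier is counted from the reactant at its lowest located minimum. The saddle point of the step carries a barrier of 12.3 kcal/mol in electronic energy above the reactant at its lowest located minimum at ωB97M-V/def2-TZVP//B3LYP-D3(BJ)/def2-SVP in the gas phase.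

That is one figure among several for the same saddle point. The question of level comes next, with the structures held in place. With the saddle point and the minima on both sides kept as optimised at B3LYP-D3(BJ)/def2-SVP, the barrier in electronic energy above the reactant at its lowest located minimum in the gas phase comes to 9.1 kcal/mol at B3LYP-D3(BJ)/def2-SVP, 9.5 kcal/mol at B3LYP/6-31G(d), 7.9 kcal/mol at B3LYP-D3(BJ)/def2-TZVP, 11.7 kcal/mol at PBE0-D3(BJ)/def2-TZVP and 12.3 kcal/mol at ωB97M-V/def2-TZVP.

Each figure can also be read as a shift from the level of the geometry itself. In the first pairing, going from B3LYP-D3(BJ)/def2-SVP to B3LYP/6-31G(d)//B3LYP-D3(BJ)/def2-SVP, in electronic energy in the gas phase, moves the barrier, counted from the reactant at its lowest located minimum, by 0.3 kcal/mol, which counts as about the same. In the second pairing, going from B3LYP-D3(BJ)/def2-SVP to B3LYP-D3(BJ)/def2-TZVP//B3LYP-D3(BJ)/def2-SVP, in electronic energy in the gas phase, lowers the barrier, counted from the reactant at its lowest located minimum, by 1.2 kcal/mol. A third pairing completes the comparison: going from B3LYP-D3(BJ)/def2-SVP to PBE0-D3(BJ)/def2-TZVP//B3LYP-D3(BJ)/def2-SVP, in electronic energy in the gas phase, raises the barrier, counted from the reactant at its lowest located minimum, by 2.6 kcal/mol.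

All of these figures belong to an isolated molecule. What happens to the barrier once a continuum surrounds it? The calculation treats two solvents, each with two continuum models. For one solvent, going from the gas phase to a conductor-like polarizable continuum model of acetonitrile at B3LYP-D3(BJ)/def2-SVP, in electronic energy, raises the barrier, counted from the reactant at its lowest located minimum, by 2.0 kcal/mol. Its companion model gives a figure of its own: going from the gas phase to the SMD (solvation model based on density) continuum model of acetonitrile at B3LYP-D3(BJ)/def2-SVP, in electronic energy, raises the barrier, counted from the reactant at its lowest located minimum, by 2.4 kcal/mol. For the other solvent, going from the gas phase to a conductor-like polarizable continuum model of toluene at B3LYP-D3(BJ)/def2-SVP, in electronic energy, raises the barrier, counted from the reactant at its lowest located minimum, by 1.1 kcal/mol. Its companion model completes the set: going from the gas phase to the SMD (solvation model based on density) continuum model of toluene at B3LYP-D3(BJ)/def2-SVP, in electronic energy, raises the barrier, counted from the reactant at its lowest located minimum, by 1.2 kcal/mol.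

There remains the question of where the step leads, with the diene and dinitrogen apart from the ring. The path ends in a -31.4 kcal/mol reaction energy in electronic energy between the minima at the two ends of the path at B3LYP-D3(BJ)/def2-SVP in the gas phase. The step has a -35.1 kcal/mol reaction energy in electronic energy between the minima at the two ends of the path at ωB97M-V/def2-TZVP//B3LYP-D3(BJ)/def2-SVP in the gas phase.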